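`C[C:7]#[N+:8][O-:3].CN(C)C(=O)[C:2]#[N:5]`

The ring in which the bonds change has five atoms, C7, N8, O3, C2 and N5, and two molecules contribute to it: `C[C:7]#[N+:8][O-:3].CN(C)C(=O)[C:2]#[N:5]>>CN(C)C(=O)[c:2]1[o:3][n:8][c:7](C)[n:5]1`. One molecule is acetonitrile oxide. In it, C7 carries a methyl group and a triple bond to N8, and N8, with a formal positive charge, is bonded to O3, which has a formal negative charge. The other molecule is dimethylcarbamoyl cyanide. Its cyano group, C2 triple-bonded to N5, stands directly on the carbonyl carbon of a dimethylamide group, and that carbonyl carbon separates C2 from the amide nitrogen with its two methyl groups. The two ends of the nitrile oxide attach to the two ends of the cyano group: the C7-N5 bond forms between carbon and nitrogen, and the O3-C2 bond forms between oxygen and the cyano carbon. The product has a new ring closed through these two bonds, with C7 between N8 and N5 and C2 between O3 and N5. C7-N8 and N5-C2 are no longer triple bonds there, and N8 and O3 carry no formal charge.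

This reaction's class has a card (the numbers of one class's reactions, counted together), which rests on 33 reactions of our own computing; each is, as drawn, a 1,3-dipolar cycloaddition of a nitrile oxide to a nitrile; without exception they pair a nitrile oxide with a nitrile whose cyano group stands on a saturated carbon or an aromatic ring, a cyanoformate ester, a carbamoyl cyanide, a sulfonyl cyanide, or an N,N-disubstituted cyanamide; in all they have 8 to 11 non-hydrogen atoms. At ωB97M-V/def2-TZVP//B3LYP-D3(BJ)/def2-SVP in the gas phase, all energies are electronic; a barrier counts from the separated molecules. The barriers on the card centre on a median of 10.7 kcal/mol and, for eight of ten, stay between 8.6 kcal/mol and 14.1 kcal/mol. Tried on its own members, each left out in turn, the median of the others misses the calculated barrier by 1.8 kcal/mol on the mean; 61% of these estimates lie within two kcal/mol. Without this reaction in the count the card's median, its estimate, is 10.7 kcal/mol. This reaction's barrier from the calculation itself is 11.2 kcal/mol. This reaction's barrier falls inside the span of eight of ten of the card's barriers. The estimate came out 0.5 kcal/mol too low, a miss smaller than the card's mean error of 1.8 kcal/mol. At the saddle point, eight of ten of the card's reactions show C7-N5 at 1.97 Å to 2.09 Å; estimate 2.03 Å, calculation 1.99 Å; eight of ten of the card's reactions show O3-C2 at 2.19 Å to 2.51 Å; estimate 2.29 Å, calculation 2.23 Å.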